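Student: What can I read off this step, from the bridged molecule on the left to the two molecules on the right?

Tutor: Take the groups around the reacting atoms straight from the drawing: `COC(=O)[C:11]1=[CH:1][C@@H:4]2[O:7][C:10](=O)[C@H:5]1[CH:3]=[C:8]2C>>COC(=O)[c:11]1[cH:1][cH:4][c:8](C)[cH:3][cH:5]1.O=[C:10]=[O:7]`. As drawn, from left to right, this step is a retro-Diels-Alder loss of carbon dioxide from the bicyclic adduct of a 2-pyrone and an alkyne.

The left side is one molecule, a six-membered carbon ring with a two-atom bridge from C4 to C5. That bridge is made of O7, bonded to C4, and C10, bonded to C5, and C10 also bears a carbonyl oxygen. C4 and C5 each carry one hydrogen. The ring atom next to C5 is C11, which bears the methyl ester group, and the ring atom next to C4 is C8, which bears the methyl group.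

The right side has two molecules. One is a methyl benzoate with a methyl group para to the ester group, whose benzene ring consists of the carbons of the ring on the left. The other is carbon dioxide, made of C10, O7 and the carbonyl oxygen.

Two bonds break, C5-C10 and C4-O7, and no bond forms between atoms that were apart. O7-C10 rises to a double bond. In the ring, C5-C11, C5-C3, C1-C4 and C4-C8 gain double-bond character, while C11-C1 and C3-C8, drawn double on the left, are bonds of the benzene ring on the right.

The level is B3LYP-D3(BJ)/def2-SVP in the gas phase, for geometries and harmonic frequencies too; in this class one molecule becomes two; each reaction energy is the difference between the separate, relaxed molecules of the two sides: what the product side has, less what the reactant side has; free energies are for ideal gases at 298.15 K, each species at 1 atm. A correction of -14.7 kcal/mol leads from this step's reaction energy of -47.3 kcal/mol in electronic energy to -62.0 kcal/mol in free energy. The entropy term alone comes to -13.5 kcal/mol: two molecules move and turn freely where one did, and what was vibration is now free motion; zero-point energy and thermal enthalpy make up the other -1.2 kcal/mol of the correction. Whatever the class, over 8,144 computed steps in which one molecule becomes two, the largest with 24 non-hydrogen atoms, -15.1 kcal/mol is the median correction, and from -17.1 kcal/mol to -13.3 kcal/mol lie four in five; for a similar step of a class not counted here: take 15.1 kcal/mol off its electronic reaction energy; margin 2.0 kcal/mol. That margin comes from the steps counted, most of which lose a small molecule, and does not hold for every class: many steps that split a molecule take off about 18 kcal/mol. In this class by itself 367 steps are counted: a median correction of -13.5 kcal/mol, with four in five from -14.4 kcal/mol to -12.9 kcal/mol; this step lies under that range. With the class known, take 13.5 kcal/mol off a further step's electronic reaction energy to get the one in free energy, with a margin of 0.9 kcal/mol (how far that range reaches from its median); neither margin says how accurate a reaction energy is at this level: each measures the spread of the correction. Here the rule by the count of molecules yields -62.4 kcal/mol and the calculation -62.0 kcal/mol: a gap of 0.4 kcal/mol, inside that rule's margin of 2.0 kcal/mol. By the class's median, -47.3 kcal/mol less 13.5 kcal/mol, the estimate for this step is -60.8 kcal/mol: a gap of 1.2 kcal/mol to the computed -62.0 kcal/mol, outside the class's margin of 0.9 kcal/mol; here the coarser rule comes nearer.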